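For the step `[CH:9]#[N+:1][NH-:3].c1coc([C:5]#[CH:7])c1>>c1coc(-[c:5]2[nH:3][n:1][cH:9][cH:7]2)c1`, how high is the barrier, how long are the forming bonds at the transition state, and where along the path does that transition state lie?

The forecaster saw only these structures, the bonds that change, the level, the medium and the question, and it saw no number of the calculation. The step drawn here, read from left to right, is a 1,3-dipolar cycloaddition of a nitrile imine to an alkyne. Partner A is `[CH:9]#[N+:1][NH-:3]`, which bears N1, N3 and C9, and partner B is `[CH:7]#[C:5]c1ccco1`, which bears C5 and C7. In partner A, C9 carries one hydrogen and is triply bonded to N1, which bears the positive formal charge. N1 is also joined to N3, which carries one hydrogen and the negative formal charge. In partner B, C5 and C7 are the two alkyne carbons, with the furyl ring on C5 and a hydrogen on C7. The bonds C9-C7 and N3-C5 form, and a five-membered ring closes in which N1 stands between N3 and C9.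

The forecaster reasoned that closing this ring should be strongly exergonic, and that the transition state should lie early with both forming bonds still long. The forecaster reasoned that C9 would be the more nucleophilic end of the dipole, and that C7 would be the more electrophilic end of the alkyne. It expected C9-C7 to be the more advanced bond. The forecaster expected N3-C5 to stay clearly the longer one, because N3 and C5 should be a poorer electronic match. The forecaster judged that this dipole should be very reactive, and that the main cost should be the distortion of the dipole and the alkyne. It guessed one value for the barrier and one length for each forming bond.

The calculation comes next, starting from the geometry. At the saddle point the optimised structure has a C9-C7 distance of 2.34 Å at the transition state; the forecast of 2.20 Å for C9-C7 turned out 0.14 Å too short, which counts as a hit. For the nitrogen end, the same structure has an N3-C5 distance of 2.45 Å. The forecast of 2.55 Å for N3-C5 turned out 0.10 Å too long, which counts as a hit. The closed ring has a C9-C7 distance of 1.41 Å at the product end of the path and an N3-C5 distance of 1.37 Å.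

By bond order is meant the Wiberg bond order in the IAO basis, by charge the IAO charge, at B3LYP-D3(BJ)/def2-SVP. How far have the forming bonds come at the saddle point? The computed structure shows C9-C7 with a bond order of 0.24 at the transition state and N3-C5 with a bond order of 0.17. In the same structure, the partners' own bonds appear as N1-N3 with a bond order of 1.52, C9-N1 with a bond order of 2.14 and C7-C5 with a bond order of 2.55. C9-C7 has covered 17% of the way to its product bond order, and N3-C5 has covered 14% of the way to its product bond order. The two forming bonds have made 15% of their change in bond order on average, and the blind forecast that the transition state would be early holds: the transition state is early. C9-C7 and N3-C5 are about equally far along at the transition state, with a synchronicity of 0.90 at the transition state. Along the path the bonds change in one stage.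

As for the flow of electrons, partner A has given up 0.07 e of charge at the transition state, and partner B has taken up 0.07 e of charge at the transition state. On the orbital side, the gap from the HOMO of partner A to the LUMO of partner B at B3LYP-D3(BJ)/def2-SVP, 5.7 eV, and the gap from the HOMO of partner B to the LUMO of partner A at B3LYP-D3(BJ)/def2-SVP, 5.5 eV, are about the same.

The energies remain. Here the level is ωB97M-V/def2-TZVP//B3LYP-D3(BJ)/def2-SVP in the gas phase, energies are told in free energy (low modes after Grimme, 1 atm) and a barrier is measured from the complex of the two partners, save where something else is named. The full step comes with a -100.9 kcal/mol reaction energy at ωB97M-V/def2-TZVP//B3LYP-D3(BJ)/def2-SVP in the gas phase, in free energy (low modes after Grimme, 1 atm), between the minima at the two ends of the path. The cost of reaching the saddle point divides between the two partners: the electronic distortion energy of partner B at B3LYP-D3(BJ)/def2-SVP in the gas phase, 5.8 kcal/mol, is smaller than that of partner A, 8.9 kcal/mol. That leaves the height of the barrier asked for. On the geometries optimised at B3LYP-D3(BJ)/def2-SVP, the saddle point's and those of the minima on both sides, the barrier in free energy (low modes after Grimme, 1 atm) above the complex of the two partners in the gas phase comes to 12.4 kcal/mol at B3LYP-D3(BJ)/def2-SVP, 13.0 kcal/mol at B3LYP/6-31G(d), 13.2 kcal/mol at M06-2X/6-311+G(d,p), 15.0 kcal/mol at ωB97X-D/def2-TZVP and 13.2 kcal/mol at ωB97M-V/def2-TZVP. The blind forecast of 15.0 kcal/mol for the barrier in free energy (low modes after Grimme, 1 atm) above the complex of the two partners at ωB97M-V/def2-TZVP//B3LYP-D3(BJ)/def2-SVP in the gas phase turned out 1.8 kcal/mol too high, which counts as a hit.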